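`FC(F)(F)O[CH2:1][C:9][Cl:2]`

Trust the drawing and nothing beyond it. On the left, C1 carries the trifluoromethoxy group through its oxygen atom, and it also carries two hydrogens, one of them named H1. Its neighbour C9 carries Cl2 and bears no hydrogen at all. The three fluorines sit on a carbon that is joined to that oxygen, and that carbon lies outside the named atoms. The reaction as drawn is `FC(F)(F)O[CH2:1][C:9][Cl:2]>>FC(F)(F)O/[CH:1]=[CH:9]\[Cl:2]`. The step drawn here, read from left to right, is a 1,2-shift of hydrogen in a singlet carbene.

Now check the drawing atom by atom. On the right, C1 still holds the oxygen atom and one hydrogen, and C9 still holds Cl2. H1 has changed hosts: it stands on C9. So the H1-C9 bond forms and H1-C1 breaks, and C1-C9 rises to a double bond. Cl2 stands on the very carbon that receives H1, and the oxygen atom stands on the very carbon that gives it up. That much the two drawings settle by themselves. Everything else has to come from the calculation, and a sceptic wants each claim with its number beside it. What follows is electronic energy at B3LYP-D3(BJ)/def2-SVP in the gas phase wherever nothing else is named, with each barrier counted from the minimum at the reactant end of the path. By bond order is meant the Wiberg bond order in the IAO basis, by charge the IAO charge.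

Start with H1 itself: how far does it sit from C1 and from C9, and what does that spot cost? 3% into the stretch of the path in which the bonds change, the electronic energy at B3LYP-D3(BJ)/def2-SVP in the gas phase stands at 2.2 kcal/mol above the minimum at the reactant end of the path; H1-C9 is 1.87 Å long (bond order 0.08), H1-C1 is 1.13 Å long (0.83).

The atoms to keep watching are H1, C1 and C9, and the inquiry now turns from that spot to the summit. Where does the transition state lie? The transition state lies at 46% of the stretch of the path in which the bonds change, and judged by how far the bond changes have come, the transition state is early. The path has a single stage. How high is that transition state? The calculation finds a 9.3 kcal/mol barrier in electronic energy above the minimum at the reactant end of the path at B3LYP-D3(BJ)/def2-SVP in the gas phase. Beside it stands a 9.2 kcal/mol barrier in electronic energy above the minimum at the reactant end of the path at ωB97M-V/def2-TZVP//B3LYP-D3(BJ)/def2-SVP in the gas phase.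

A doubter goes on past the top of the climb. H1-C9 and H1-C1 stay the bonds to read. Past the saddle, which carbon has the firmer claim on H1? 71% into the stretch of the path in which the bonds change, the electronic energy at B3LYP-D3(BJ)/def2-SVP in the gas phase stands at 0.3 kcal/mol below the minimum at the reactant end of the path; H1-C9 is 1.21 Å long (bond order 0.70), H1-C1 is 1.49 Å long (0.20). The point at 71% of that stretch is not the path's end: its energy stands 59.7 kcal/mol above the minimum at the product end of the path. The step carries a reaction energy in electronic energy between the minima at the two ends of the path at B3LYP-D3(BJ)/def2-SVP in the gas phase that comes to -60.0 kcal/mol.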